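Note to self. Reading `O=[C:5]=[C:3](F)F.FC(F)[C:7]#[C:9]C(F)(F)F>>O=[C:5]1[C:3](F)(F)[C:7](C(F)F)=[C:9]1C(F)(F)F`, the bonds to make are C3-C7 and C5-C9, and nothing is drawn as breaking outright. C3-C5 drops to a single bond. C7-C9 is drawn triple on the left and double on the right. C3 carries the two fluorines, and C5 is the carbon that keeps the oxygen. On the other partner, C7 carries the difluoromethyl group and C9 the trifluoromethyl group. Going round the labels, the new ring is C5, C3, C7, C9: four carbons, the carbonyl at C5, both fluorines still on C3.

As drawn, from left to right, this step is a [2+2] cycloaddition of a ketene with an alkyne to a cyclobutenone.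

The saddle point and the minima on both sides were optimised at B3LYP-D3(BJ)/def2-SVP, and every other level here is a single point on those structures. Two things are open. How high does the saddle point stand above the separated molecules, and how far does that number differ from level to level? How much energy separates the two sides at each level? Here the level is B3LYP-D3(BJ)/def2-SVP in the gas phase, energies are told in electronic energy and a barrier is measured from the separated molecules, save where something else is named.

The shifts go into these notes ahead of the barriers themselves. Two levels keep the name of the geometry's level and swap the basis set, and those come up now. Taking the basis sets in turn, from B3LYP-D3(BJ)/def2-SVP to B3LYP-D3(BJ)/6-31G(d)//B3LYP-D3(BJ)/def2-SVP the barrier, counted from the separated molecules, falls by 2.1 kcal/mol; both barriers are in electronic energy in the gas phase. With the other basis set, from B3LYP-D3(BJ)/def2-SVP to B3LYP-D3(BJ)/def2-TZVP//B3LYP-D3(BJ)/def2-SVP the barrier, counted from the separated molecules, rises by 3.7 kcal/mol; both barriers are in electronic energy in the gas phase. Then the functionals, one after another, starting with the plain name. From B3LYP-D3(BJ)/def2-SVP to B3LYP/6-31G(d)//B3LYP-D3(BJ)/def2-SVP the barrier, counted from the separated molecules, rises by 3.5 kcal/mol; both barriers are in electronic energy in the gas phase. For the next name in the round, from B3LYP-D3(BJ)/def2-SVP to PBE0-D3(BJ)/def2-TZVP//B3LYP-D3(BJ)/def2-SVP the barrier, counted from the separated molecules, rises by 1.5 kcal/mol; both barriers are in electronic energy in the gas phase. Closing the round, from B3LYP-D3(BJ)/def2-SVP to M06-2X/def2-TZVP//B3LYP-D3(BJ)/def2-SVP the barrier, counted from the separated molecules, rises by 6.6 kcal/mol; both barriers are in electronic energy in the gas phase.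

Now the barriers themselves, in the same order, opening with the geometry's own level. The starting point is a barrier that comes to 6.9 kcal/mol above the separated molecules, in electronic energy at B3LYP-D3(BJ)/def2-SVP in the gas phase. The step then shows a barrier that comes to 4.8 kcal/mol above the separated molecules, in electronic energy at B3LYP-D3(BJ)/6-31G(d)//B3LYP-D3(BJ)/def2-SVP in the gas phase. Next stands a barrier that comes to 10.6 kcal/mol above the separated molecules, in electronic energy at B3LYP-D3(BJ)/def2-TZVP//B3LYP-D3(BJ)/def2-SVP in the gas phase. The round goes on with a barrier that comes to 10.4 kcal/mol above the separated molecules, in electronic energy at B3LYP/6-31G(d)//B3LYP-D3(BJ)/def2-SVP in the gas phase. Then comes a barrier that comes to 8.4 kcal/mol above the separated molecules, in electronic energy at PBE0-D3(BJ)/def2-TZVP//B3LYP-D3(BJ)/def2-SVP in the gas phase. The round closes on a barrier that comes to 13.5 kcal/mol above the separated molecules, in electronic energy at M06-2X/def2-TZVP//B3LYP-D3(BJ)/def2-SVP in the gas phase.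

Now the other end of the path: the cyclobutenone `O=C1C(C(F)(F)F)=C(C(F)F)C1(F)F` against the separate ketene `O=C=C(F)F` and alkyne `FC(F)C#CC(F)(F)F`, same order of levels once more. The round opens with a reaction energy that comes to -74.4 kcal/mol between the separate, relaxed molecules of the two sides, in electronic energy at B3LYP-D3(BJ)/def2-SVP in the gas phase. The step then shows a reaction energy that comes to -76.1 kcal/mol between the separate, relaxed molecules of the two sides, in electronic energy at B3LYP-D3(BJ)/6-31G(d)//B3LYP-D3(BJ)/def2-SVP in the gas phase. Next stands a reaction energy that comes to -67.0 kcal/mol between the separate, relaxed molecules of the two sides, in electronic energy at B3LYP-D3(BJ)/def2-TZVP//B3LYP-D3(BJ)/def2-SVP in the gas phase. The round goes on with a reaction energy that comes to -70.8 kcal/mol between the separate, relaxed molecules of the two sides, in electronic energy at B3LYP/6-31G(d)//B3LYP-D3(BJ)/def2-SVP in the gas phase. Then comes a reaction energy that comes to -77.3 kcal/mol between the separate, relaxed molecules of the two sides, in electronic energy at PBE0-D3(BJ)/def2-TZVP//B3LYP-D3(BJ)/def2-SVP in the gas phase. The round closes on a reaction energy that comes to -69.6 kcal/mol between the separate, relaxed molecules of the two sides, in electronic energy at M06-2X/def2-TZVP//B3LYP-D3(BJ)/def2-SVP in the gas phase.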